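Which bonds have to be made and broken, by their atom labels, in `C[CH2:8][CH:1](C)[NH:6][NH:7]N>>C[CH-:1]/[NH+:6]=[N:7]/N.C[CH3:8]`?

The steps classed with this one are steps that start from one molecule, taken from a public data set and computed anew; they share one pattern of bonds with it: a carbon-hydrogen bond forms, a carbon-carbon bond breaks, a hydrogen-nitrogen bond breaks and a nitrogen-nitrogen single bond becomes a double bond. The class takes in which changing bonds share an atom and leaves out all else in a structure; in size the members go up to 10 non-hydrogen atoms.

What is the reactant? It is one open-chain molecule, `C[CH2:8][CH:1](C)[NH:6][NH:7]N`, uncharged and without a ring. A chain of three nitrogens runs from N6 through N7 to a terminal amino nitrogen. N6 carries one hydrogen and is bonded to C1. N7 carries H7 besides its two nitrogen neighbours. C1 is a secondary carbon: it bears one hydrogen, a methyl group and the methylene carbon C8, and C8 bears a second methyl group.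

Where do the changes fall? C1-C8 breaks and N7-H7 breaks. C1 and N7 are both bonded to N6, so the two atoms that lose a partner stand one nitrogen apart. C8-H7 forms, joining the carbon cut loose from C1 to the hydrogen taken from N7.

What comes out? The step gives two molecules. C8, its methyl group and H7 make up ethane, `CC`. The other product, `C[CH-:1]/[NH+:6]=[N:7]/N`, has a new double bond between N6 and N7. In it C1 bears a formal negative charge, N6 a formal positive charge, and N7 no hydrogen.

Both barriers are electronic energies in the gas phase, counted from the minimum at the reactant end of the path, on geometries from B3LYP-D3(BJ)/def2-SVP.

This step's barrier reads 67.8 kcal/mol at M06-2X/def2-TZVP and 67.9 kcal/mol at ωB97M-V/def2-TZVP, a move by +0.1 kcal/mol. The class's own record, 57 steps computed alike: a median move of 0.0 kcal/mol, eight of ten from -0.5 kcal/mol to +0.4 kcal/mol: this step lies inside that span. In the median the class hardly moves, by 0.0 kcal/mol: what matters is the allowance; take the barrier at M06-2X/def2-TZVP of a next step computed alike and add the median of its class; the barrier at ωB97M-V/def2-TZVP should lie within 0.5 kcal/mol of that: eight of ten or more of the counted steps lay inside. Left as it stands, this step's 67.8 kcal/mol at M06-2X/def2-TZVP lies 0.1 kcal/mol from its barrier at ωB97M-V/def2-TZVP; once the median is added the distance is 0.1 kcal/mol (the sum: 67.8 kcal/mol): within the allowance. This step belongs to the 57 steps counted.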